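`COC(=O)C[C:4](=[CH2:1])[CH2:8][N:5]=[N+:3]=[N-:2]`

The azide group sits on a methylene carbon, C8, which is joined to the alkene carbon C4 in `COC(=O)C[C:4](=[CH2:1])[CH2:8][N:5]=[N+:3]=[N-:2]>>COC(=O)C[C:4]([CH2:1][N:2]=[N+:3]=[N-:5])=[CH2:8]`. As drawn, from left to right, this step is a [3,3]-sigmatropic shift of an allylic azide (Winstein rearrangement). The molecules on the two sides of this step are the same, though atoms have changed places: the step is degenerate. The reactant is a methyl ester, and one methylene carbon links its carbonyl carbon to C4. C4 carries three carbons: that linking methylene, the terminal alkene carbon C1, and C8. C1 bears two hydrogens and is double-bonded to C4. C8 bears two hydrogens and N5, the azide nitrogen bonded to carbon. N3 is the central azide nitrogen, with a formal positive charge, and N2 is the terminal one, with a formal negative charge. In the step the bond N2-C1 forms and N5-C8 breaks. C4-C1 drops to a single bond and C8-C4 rises to a double bond. In the product C1 is the methylene carbon bearing the azide, now bonded through N2, C8 is the terminal alkene carbon, and N5 is the terminal azide nitrogen. Counted from the reactant at its lowest located minimum: electronic energies, gas phase, geometries from B3LYP-D3(BJ)/def2-SVP throughout. This step's barrier reads 26.3 kcal/mol at B3LYP-D3(BJ)/def2-SVP and 24.3 kcal/mol at B3LYP-D3(BJ)/def2-TZVP, a move by -2.0 kcal/mol. That move has a median of -2.2 kcal/mol in its class (141 steps computed alike) and runs from -2.7 kcal/mol to -1.6 kcal/mol in eight of ten: this step lies inside that span. On a next step computed alike the B3LYP-D3(BJ)/def2-SVP barrier and the class's median together estimate the barrier that B3LYP-D3(BJ)/def2-TZVP would give, allowance 0.6 kcal/mol: among the steps counted the allowance covered eight of ten or more. Left as they are, this step's two barriers are 2.0 kcal/mol apart; counting the median in, the sum is 24.1 kcal/mol, the distance 0.2 kcal/mol: within the allowance. This step belongs to the 141 steps counted.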